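On seeing `c12c(cc(cc2)-c2cc(cnc2)F)[C@H](C(C(=O)OCC#C)=C(O1)N)CC(=O)OC[C:2]#[CH:6].[N-:7]=[N+:3]=[N:8]c1ccc(OC)cc1>>c1(ccc(cc1)OC)-[n:8]1[n:3][n:7][cH:6][c:2]1COC(C[C@@H]1c2cc(-c3cncc(c3)F)ccc2OC(N)=C1C(=O)OCC#C)=O`, the forecaster thought that the alkyne would lack activation by direct conjugation. In kind, the step is a cycloaddition of an azide to a terminal alkyne that gives the 1,5-triazole. The forecaster was given the structures, the changing bonds, the method and what was asked, and no number.

The substrate carries two terminal alkynes. The one that reacts stands on the acetate arm and consists of C2 and C6, while the propargyl ester on the ring remains as drawn. Two bonds form, C6-N7 and C2-N8, and a new ring closes through C2, C6, N7, N3 and N8. The aryl group stands on N8 and the methylene group on C2, so these two substituents occupy neighbouring ring atoms.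

The forecaster reasoned that the propargylic oxygen would lower the alkyne orbitals only slightly through a mild inductive pull. The para-methoxy group was thought to make the azide somewhat richer in electrons, and the forecaster judged that this would matter little in an unpolarised pairing. The forecaster concluded that bending both the azide and the alkyne would be the dominant cost of the barrier. The forecaster expected the attractive contacts between the aromatic rings and the large substrate to be partly lost at the transition state, and it reasoned that this would add to the barrier. Some of that contact might persist at the saddle point. It thought that the aryl group beside the methylene substituent would add a little more.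

For the forming bonds, the forecaster expected C6-N7 to be the shorter, because it saw no substituent on either atom. For C2-N8 it reasoned that repulsion between the aryl group and the propargylic methylene should hold the bond back.

OrbMol v2 (a neural network potential) supplied both geometries and energies. The potential stands in for ωB97M-V/def2-TZVPD. Energies and geometries both include a correction from a small network trained on related steps at the potential's target DFT level. Gas-phase electronic energy is meant, counted from the complex of both partners. GFN2-xTB gave both the charges and the Wiberg bond orders.

The computation returns a barrier of 22.9 kcal/mol. The blind forecast of 23.0 kcal/mol for the barrier lies 0.1 kcal/mol over the calculated value. The overall step comes with a reaction energy of -70.4 kcal/mol, from one end of the path to the other. The start is one located arrangement of the partners, in one conformer, which need not be the lowest.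

The two new bonds close the ring with C6-N7 at 1.36 Å at the product end and C2-N8 measuring 1.36 Å in the path's last minimum. The alkyne unit and the azide unit show a C6-C2 bond order of 2.60 at the saddle and an N3-N7 bond order of 2.05. The forming bonds show a C6-N7 bond order of 0.28 and a C2-N8 bond order of 0.22.

Their lengths come next. The computed structure has C6-N7 measuring 2.12 Å at the transition state. The guess of 2.02 Å for C6-N7 is 0.10 Å shorter than the calculated value. The bond at the aryl-bearing nitrogen has a C2-N8 distance of 2.16 Å at the saddle. The guess of 2.24 Å for C2-N8 is 0.08 Å longer than the calculated value.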